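`C[SiH:6](C)[CH2:2][C:1](C=O)=[O:7]`

The bond Si6-O7 has to be made and the bond Si6-C2 has to be broken in `C[SiH:6](C)[CH2:2][C:1](C=O)=[O:7]>>C[SiH:6](C)[O:7][C:1](C=O)=[CH2:2]`. As drawn, from left to right, this step is a 1,3-shift of a silyl group from carbon to oxygen.

What is the reactant? It is an open chain of three carbons with a silyl group on one end. C2 is a methylene carbon, joined to Si6 on one side and to C1 on the other. C1 is a carbonyl carbon, double-bonded to O7, and its third substituent is a formyl group. The carbon-oxygen double bond of that formyl group is drawn unchanged on both sides.

How do the reacting atoms lie in the reactant? Si6, C2, C1 and O7 are joined in a row, so silicon and oxygen stand at the two ends of one chain, with no bond between them.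

What sits on these atoms beyond the chain? Si6 bears two methyl groups and one hydrogen, and all three stay on it from left to right. C2 bears two hydrogens, and these stay too. O7 bears nothing beyond its bond to C1.

Which other bonds change? C2-C1 is drawn as a single bond in the reactant and rises to a double bond. C1-O7 is drawn as a double bond and drops to a single bond.

What is new in the product? Si6 now bears O7 in place of C2, O7 bridges silicon and C1, and C2 has become a methylene end double-bonded to C1, which keeps its formyl group.

Gas phase, electronic energies, barriers from the reactant at its lowest located minimum; the geometries come from B3LYP-D3(BJ)/def2-SVP. The barrier of this step: 33.5 kcal/mol at M06-2X/def2-TZVP; 32.6 kcal/mol at ωB97M-V/def2-TZVP; the move, -0.9 kcal/mol. Eight of ten of the 83 steps of its class computed alike show a move between -0.9 kcal/mol and -0.4 kcal/mol, with a median of -0.6 kcal/mol: this step lies at the lower edge of that span. What to allow for on a next step of this class computed alike: 0.3 kcal/mol around the barrier at M06-2X/def2-TZVP with the class's median added, as in eight of ten or more of these steps. For this step too the sum came within the allowance: 32.9 kcal/mol, 0.3 kcal/mol from its barrier at ωB97M-V/def2-TZVP; with nothing added the two barriers lie 0.9 kcal/mol apart; this step is one of the 83 steps counted.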